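In `CO/[CH:9]=[CH:5]/[N:4]=[CH2:2]>>CO[C@@H:9]1[N+:4](=[CH2:2])[CH-:5]1` the reactant is an open chain with no formal charges: C9 bears a methoxy group and one hydrogen and is double-bonded to C5, C5 bears one hydrogen and a single bond to N4, and N4 is double-bonded to C2, a methylene end. A class here gathers steps in which the same bonds change; in this step a carbon-nitrogen bond forms and a carbon-carbon double bond becomes a single bond; its fellow members are steps that start from one molecule, from a public data set, recomputed here. For the class it counts which bonds change and which of them share an atom, nothing else in the molecule; no member has more than 10 non-hydrogen atoms. The new bond joins two atoms of the chain that have C5 between them in the reactant: C9-N4 forms, and C9-C5 drops to a single bond. The carbon that takes up the nitrogen is the one with the methoxy group on it, while the methylene end C2 has two hydrogens and no other group. What is new in the product is a three-membered ring of C9, N4 and C5. C9 had three neighbours and now has four: the methoxy oxygen, its hydrogen, C5 and N4, and it is drawn as a stereocentre with a defined configuration. N4 now has three neighbours and bears a formal positive charge, with C2 double-bonded to it outside the ring. C5 keeps its hydrogen and bears a formal negative charge. In this class one molecule passes through the saddle point; its barriers here are measured from the minimum at the reactant end of the path, at B3LYP-D3(BJ)/def2-SVP, on that level's own geometries and harmonic frequencies, the gas ideal at 1 atm, 298.15 K. To the electronic barrier are added the changes in zero-point energy and thermal enthalpy and the entropy term, which is minus the temperature times the change in entropy. This step's barrier: 56.4 kcal/mol in electronic energy, 55.3 kcal/mol in free energy; the correction is -1.1 kcal/mol. -1.3 kcal/mol is the median correction over 77 of the class's steps, and -2.6 kcal/mol to 0.0 kcal/mol holds four in five of them; the step told here lies inside that range. With 1.3 kcal/mol taken off, the electronic barrier met the barrier in free energy within 1.3 kcal/mol in at least four of five counted steps; the same serves for a further step of the class. Here: 56.4 kcal/mol less 1.3 kcal/mol leaves 55.1 kcal/mol, against 55.3 kcal/mol computed: 0.2 kcal/mol apart, inside the margin.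

How often such an estimate holds was counted on some computed cases of the class; for further cases it may hold less often.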